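`Fc1c(F)c(F)c([S@:6](=[O:8])[S:1][CH:9]2CCCC2)c(F)c1F`

Two rings flank the reacting atoms as drawn. A pentafluorophenyl ring stands on S6, with fluorine on both ortho carbons next to the carbon that carries the sulfur, and C9 is a member of a cyclopentane ring. The step is drawn as `Fc1c(F)c(F)c([S@:6](=[O:8])[S:1][CH:9]2CCCC2)c(F)c1F>>Fc1c(F)c(F)c([S:6][OH:8])c(F)c1F.C1CC[C:9](=[S:1])C1`. The step drawn here, read from left to right, is a syn elimination of a thiosulfinate over five centres, giving a thiocarbonyl compound and a sulfenic acid. The thiosulfinate `[O:8]=[S@:6]([S:1][CH:9]1CCCC1)c1c(F)c(F)c(F)c(F)c1F` is the single starting molecule. S6 carries three drawn substituents, namely the aryl ring, O8 through a double bond and S1 through a single bond, and it is drawn with a defined configuration. S1 has two neighbours, S6 and C9. C9 is a secondary carbon: its four bonds go to S1, to H9 and to two methylene carbons of the cyclopentane ring, and H9 is the one hydrogen that it bears. The drawn connectivity links O8 to S6, S6 to S1, S1 to C9 and C9 to H9, and at the saddle point these five reacting atoms form a ring. One bond forms, H9-O8, and two break, H9-C9 and S1-S6. In the same step, S6-O8 drops to a single bond and C9-S1 rises to a double bond. The molecule splits into two products. In `[OH:8][S:6]c1c(F)c(F)c(F)c(F)c1F`, S6 now bears the aryl ring and a hydroxyl oxygen. In `[S:1]=[C:9]1CCCC1`, the ring carbon C9 now bears a terminal sulfur.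

In this class one molecule passes through the saddle point; level, geometries and harmonic frequencies: B3LYP-D3(BJ)/def2-SVP; an ideal gas, 298.15 K, 1 atm; barriers count from the reactant at its lowest located minimum. A Gibbs free energy of activation adds to the electronic barrier the changes in zero-point energy, thermal enthalpy and, times minus the temperature, entropy. This step's barrier is 14.3 kcal/mol in electronic energy and 10.8 kcal/mol in free energy: a correction of -3.5 kcal/mol. 96 of this class's steps give a median correction of -3.2 kcal/mol; their middle four fifths span -4.1 kcal/mol to -2.8 kcal/mol; the step told here lies inside that range. With 3.2 kcal/mol taken off, the electronic barrier met the barrier in free energy within 0.9 kcal/mol in at least four of five counted steps; the same serves for a further step of the class. The rule's answer for this step is 11.1 kcal/mol, the calculated barrier 10.8 kcal/mol; they part by 0.3 kcal/mol: inside the margin.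

How often such an estimate holds was counted on some computed cases of the class; for further cases it may hold less often.

A basis as small as def2-SVP describes oxidised sulfur poorly. With the geometries unchanged, a better level, ωB97M-V/def2-TZVP, gives this step an electronic barrier of 27.0 kcal/mol.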